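Let us start with what is on the board. On one side stands `C/[C:5](=[S+:6]\[O-:9])C1CC1`: C5 carries a methyl group and a cyclopropyl group and is doubly bonded to S6, and S6 is bonded in turn to O9. On the other side stands `C[C:3]#[C:7]Br`, a triple bond between C3 and C7, with a methyl group on C3 and a bromine on C7. The two reacting ends of the first molecule are C5 and O9, with S6 between them. Each of them must bond to one alkyne carbon, so a five-membered ring closes from C5, S6, O9, C3 and C7.

That leaves a fork with two ways of pairing. In the bromo-bearing carbon at oxygen path, written `C/[C:5](C1CC1)=[S+:6]\[O-:9].C[C:3]#[C:7]Br>>C[C@@:5]1(C2CC2)[S:6][O:9][C:7](Br)=[C:3]1C`, the new bonds are C5-C3 and O9-C7. In the bromo-bearing carbon at carbon path, written `C/[C:5](C1CC1)=[S+:6]\[O-:9].C[C:3]#[C:7]Br>>C[C@:5]1(C2CC2)[S:6][O:9][C:3](C)=[C:7]1Br`, the new bonds are C5-C7 and O9-C3. The drawn products are `C[C:3]1=[C:7](Br)[O:9][S:6][C@@:5]1(C)C1CC1` and `C[C:3]1=[C:7](Br)[C@@:5](C)(C2CC2)[S:6][O:9]1`. In both rings C3 and C7 are joined by a double bond, and S6 has single bonds to C5 and O9.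

Which pairing should come with the lower barrier? From the structures the forecaster reasoned that the bromine would donate lone-pair density into the triple bond. It expected C7 to be electron-rich and C3 to be the positive, electrophilic site. The forecaster argued that the negative O9 would reach for C3. It reasoned that the softer C5 would then pair with C7. The forecaster expected that the bromo-bearing carbon at carbon path would have the lower barrier. It also guessed a size for the gap between the two barriers.

Barriers are counted from the separated molecules; unless something else is named they are given in electronic energy, in the gas phase, at ωB97M-V/def2-TZVP//B3LYP-D3(BJ)/def2-SVP. As for the two barriers in the calculation, the blind forecast that the bromo-bearing carbon at carbon path would have the lower barrier holds: the barrier in electronic energy above the separated molecules at ωB97M-V/def2-TZVP//B3LYP-D3(BJ)/def2-SVP in the gas phase on the bromo-bearing carbon at oxygen path, 26.2 kcal/mol, is higher than that on the bromo-bearing carbon at carbon path, 21.9 kcal/mol. The blind forecast of 2.0 kcal/mol for the gap by which the bromo-bearing carbon at carbon path would lie below the other, both barriers taken in electronic energy above the separated molecules at ωB97M-V/def2-TZVP//B3LYP-D3(BJ)/def2-SVP in the gas phase, came out 2.3 kcal/mol too small.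

Now we walk each path up to its saddle point. At each transition state the reacting atoms form a ring of five atoms: C5, S6, O9 and the two alkyne carbons. The bond orders are of Wiberg's kind, in the IAO basis, at B3LYP-D3(BJ)/def2-SVP. We take the new bonds one path at a time, beginning with the pairing that joins C5 to C3 and O9 to C7. In the optimised structure, C5-C3 has covered 29% of the way to its product bond order at the transition state of the bromo-bearing carbon at oxygen path, and O9-C7 has covered 27% of the way to its product bond order. Now the pairing that joins C5 to C7 and O9 to C3. In the computed structure, C5-C7 has covered 28% of the way to its product bond order at the transition state of the bromo-bearing carbon at carbon path, and O9-C3 has covered 26% of the way to its product bond order.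

Stepping back to look at both saddle points on the board, the transition state is early in both paths. As to how the bond changes are shared out in those two structures, the two paths are about the same in the mean share of their change in bond order that the two forming bonds have made and the synchronicity, all at the transition state.

We turn from the saddle points to the two ring products, and here the calculation finds that the reaction energy in electronic energy between the separate, relaxed molecules of the two sides at ωB97M-V/def2-TZVP//B3LYP-D3(BJ)/def2-SVP in the gas phase on the bromo-bearing carbon at carbon path, -55.9 kcal/mol, is lower than that on the bromo-bearing carbon at oxygen path, -51.7 kcal/mol.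

Back at the barriers, the two paths can now be set side by side. The bromo-bearing carbon at carbon path is favoured over the bromo-bearing carbon at oxygen path, of the paths computed, and the barrier in electronic energy above the separated molecules at ωB97M-V/def2-TZVP//B3LYP-D3(BJ)/def2-SVP in the gas phase of the bromo-bearing carbon at carbon path lies 4.3 kcal/mol below that of the bromo-bearing carbon at oxygen path. Beside that gap we write a second computed comparison on the board: the barrier in electronic energy above the separated molecules at B3LYP-D3(BJ)/def2-SVP in the gas phase on the bromo-bearing carbon at carbon path, 12.4 kcal/mol, is lower than that on the bromo-bearing carbon at oxygen path, 16.4 kcal/mol.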